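The groups at the reacting atoms can be read from the drawing: `COC(C[CH:1]=[O+:5][BH-:3](C)C)OC>>COC(C[CH2:1][O:5][B:3](C)C)OC`. The step drawn here, read from left to right, is a hydride shift from boron to carbon in the Lewis adduct of a borane and a carbonyl compound. In the reactant, C1 carries one hydrogen, is double-bonded to O5 and is joined on its remaining side to a methylene group. That methylene group leads on to a carbon bearing two methoxy groups and one hydrogen. O5 carries a formal positive charge and is bonded to B3, which carries a formal negative charge. The four substituents on B3 are O5, H3 and two methyl groups. The molecule as a whole is neutral. In the bonds at hydrogen, H3-C1 forms and B3-H3 breaks; H3 passes from B3 to C1. C1-O5 drops to a single bond. In the product, C1 is a methylene carbon bonded to O5, B3 is a three-coordinate boron bearing O5 and two methyl groups, and neither O5 nor B3 carries a formal charge. The structures are the gas-phase ones throughout, and a solvent model is laid on them in single-point calculations; the level is B3LYP-D3(BJ)/def2-SVP throughout, and the kind of energy is electronic; each barrier stands above the reactant at its lowest located minimum. For this step a barrier of 15.2 kcal/mol in a conductor-like polarizable continuum model of acetonitrile stands beside one of 15.6 kcal/mol in the SMD (solvation model based on density) continuum model of acetonitrile: a change of +0.4 kcal/mol. Among the steps counted for the class, 257 in all, the shift of the barrier has +0.6 kcal/mol as its median and +0.3 kcal/mol to +0.8 kcal/mol as the span of eight in ten; this step belongs to those counted and lies within that span. With a further step of the class in view, the estimate of the barrier in the SMD model of acetonitrile is the value in the conductor-like model of acetonitrile plus 0.6 kcal/mol; that estimate has a margin of 0.3 kcal/mol (so far does the span reach from its median); such a margin leaves each model's own error aside. For the step at hand, 15.2 kcal/mol plus 0.6 kcal/mol gives 15.8 kcal/mol, and the calculation in the SMD model of acetonitrile has 15.6 kcal/mol; the gap, 0.2 kcal/mol, lies inside the margin; with nothing added the gap would be 0.4 kcal/mol.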